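In `C[N-:2][N+:3]#[C:7]C(F)(F)F` a methyl group sits on N2 and a trifluoromethyl group on C7. In `c1cc(C[C:5]#[CH:8])co1` C8 carries hydrogen and C5 carries a methylene link to a furan ring. The step as drawn is `C[N-:2][N+:3]#[C:7]C(F)(F)F.c1cc(C[C:5]#[CH:8])co1>>C[n:2]1[n:3][c:7](C(F)(F)F)[c:5](Cc2ccoc2)[cH:8]1`. The step drawn here, read from left to right, is a 1,3-dipolar cycloaddition of a nitrile imine to an alkyne. The new bonds C7-C5 and N2-C8 close a five-membered ring made of N2, N3, C7, C5 and C8.

What should the climb cost? The forecaster reasoned that the trifluoromethyl group would pull electron density out of the dipole. It expected the filled pi orbital of the alkyne to donate into the empty orbital of the dipole. That empty orbital should have its largest coefficient on C7, and the filled one should have its larger coefficient on C8. The forecaster concluded that joining C7 to C5 would be a mismatch. Such a mismatch should raise the barrier above that of the opposite orientation.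

What should the step release? The forecaster reasoned that two pi bonds of the triple bond and the pi system of the dipole would be traded for two new sigma bonds and an aromatic ring. It expected that trade to run strongly downhill in electronic energy.

How high is the barrier, then, in the plainest count? Unless the sentence names something else, read every energy as electronic energy at ωB97M-V/def2-TZVP on geometries from B3LYP-D3(BJ)/def2-SVP in the gas phase and every barrier as measured from the separated molecules. The calculation gives a 7.5 kcal/mol barrier in electronic energy above the separated molecules at ωB97M-V/def2-TZVP//B3LYP-D3(BJ)/def2-SVP in the gas phase. On the height of this climb, the blind forecast of 13.0 kcal/mol for the barrier in electronic energy above the separated molecules at ωB97M-V/def2-TZVP//B3LYP-D3(BJ)/def2-SVP in the gas phase came out 5.5 kcal/mol too high.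

What do the other kinds of energy make of the same saddle point? Zero-point energy comes next, with an 8.3 kcal/mol barrier in electronic energy with zero-point energy above the separated molecules at ωB97M-V/def2-TZVP//B3LYP-D3(BJ)/def2-SVP in the gas phase. Enthalpy brings a 7.9 kcal/mol barrier in enthalpy above the separated molecules at ωB97M-V/def2-TZVP//B3LYP-D3(BJ)/def2-SVP in the gas phase. Free energy brings a 22.6 kcal/mol barrier in free energy (harmonic, 1 atm) above the separated molecules at ωB97M-V/def2-TZVP//B3LYP-D3(BJ)/def2-SVP in the gas phase.

The treatment of low modes after Grimme gives each vibration an entropy between that of a harmonic oscillator and that of a free rotor, closer to the rotor the softer the vibration, while zero-point energy and enthalpy stay harmonic. That treatment gives a 22.8 kcal/mol barrier in free energy (low modes after Grimme, 1 atm) above the separated molecules at ωB97M-V/def2-TZVP//B3LYP-D3(BJ)/def2-SVP in the gas phase. A change of standard state then brings a 20.7 kcal/mol barrier in free energy (harmonic, 1 M) above the separated molecules at ωB97M-V/def2-TZVP//B3LYP-D3(BJ)/def2-SVP in the gas phase. Beside it stands a 20.9 kcal/mol barrier in free energy (low modes after Grimme, 1 M) above the separated molecules at ωB97M-V/def2-TZVP//B3LYP-D3(BJ)/def2-SVP in the gas phase.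

Where does the count begin? Every figure up to here starts from the separated molecules. The other start gives a 14.2 kcal/mol barrier in electronic energy above the complex of the two partners at ωB97M-V/def2-TZVP//B3LYP-D3(BJ)/def2-SVP in the gas phase. In free energy the same start gives a 14.9 kcal/mol barrier in free energy (low modes after Grimme, 1 atm) above the complex of the two partners at ωB97M-V/def2-TZVP//B3LYP-D3(BJ)/def2-SVP in the gas phase. Counted from the complex of the two partners the barrier in electronic energy at B3LYP-D3(BJ)/def2-SVP in the gas phase is 9.7 kcal/mol higher than counted from the separated molecules. One caution: in a basis of this size each partner borrows the other's basis functions once the two are close, which lowers the complex and the transition state by a few kcal/mol against the separated molecules (basis-set superposition).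

Where does the step lead? The step has a reaction energy of -111.1 kcal/mol in electronic energy between the minima at the two ends of the path at ωB97M-V/def2-TZVP//B3LYP-D3(BJ)/def2-SVP in the gas phase. It also has a reaction energy of -108.0 kcal/mol in electronic energy between the minima at the two ends of the path at B3LYP-D3(BJ)/def2-SVP in the gas phase. The calculation adds a reaction energy of -117.9 kcal/mol in electronic energy between the separate, relaxed molecules of the two sides at ωB97M-V/def2-TZVP//B3LYP-D3(BJ)/def2-SVP in the gas phase. The blind forecast of -77.0 kcal/mol for the reaction energy in electronic energy between the separate, relaxed molecules of the two sides at ωB97M-V/def2-TZVP//B3LYP-D3(BJ)/def2-SVP in the gas phase came out 40.9 kcal/mol too high.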